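Notes to self on a nitrogen shift, starting from what is drawn. The reactant is `[H]/N=[C:2](/[C:5](C)=[N:3]/C)[N:8](N)N`. C2 is an imine carbon: it carries the imine nitrogen with its hydrogen, the carbon C5, and N8, a nitrogen that bears two amino groups. C5 has a methyl group and is double-bonded to N3, which has a methyl group of its own. The product is `C[N:3]([C:5](C)=[C:2]=N)[N:8](N)N`. Here N8, still with both amino groups, sits on N3.

Reading the two drawings against each other: N8-C2 breaks and N8-N3 forms. The chain in between is redrawn as well. C5-N3 drops to a single bond, and C2-C5 rises to a double bond, so C2 ends up with two double bonds, one on either side. The whole labelled change is `[H]/N=[C:2](/[C:5](C)=[N:3]/C)[N:8](N)N>>C[N:3]([C:5](C)=[C:2]=N)[N:8](N)N`. N8 walks from one end of the C2, C5, N3 chain to the other, so the reacting atoms form a ring of four atoms at the transition state.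

Before looking at this case's own numbers, what does a set of related reactions have to say? By what are they grouped?

The class is defined by the bonds that form, break and change their bond order (N8-N3 forms, N8-C2 breaks, and C2-C5 and C5-N3 change their bond order), by one reactant molecule and by the RGD1 data set, computed anew at B3LYP-D3(BJ)/def2-SVP; nothing else is shared by rule. The numbers of the class are counted over 43 of the reactions of this class from the RGD1 data set that we have computed anew, each with a path of our own that joins its two ends.

Lengths come before energies in these notes. How stretched is the breaking bond at the saddle points of the class? The count over them gives a median N8-C2 length of 1.57 Å at the transition states of the class, with a 10th-percentile N8-C2 length of 1.55 Å and a 90th-percentile N8-C2 length of 1.95 Å. What does the card then say for my reaction? For the breaking bond, the class card's estimate of 1.57 Å for N8-C2 at the transition state, made without this reaction, came out 0.02 Å too short. For the forming bond, the class card's estimate of 1.81 Å for N8-N3 at the transition state, made without this reaction, came out 0.03 Å too short. The optimised saddle point itself has 1.84 Å for N8-N3 and 1.59 Å for N8-C2 at the transition state.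

How far has either bond come at that point? A note on the yardstick: bond orders are Wiberg bond orders in the IAO basis, at B3LYP-D3(BJ)/def2-SVP. On that yardstick, N8-N3 is further along than N8-C2 at the transition state. As for where it lies on the path, the saddle point is central.

Now the energies. Convention, written down once: the level is ωB97M-V/def2-TZVP//B3LYP-D3(BJ)/def2-SVP in the gas phase and the energies are given in electronic energy, unless something else is named; a barrier is counted from the minimum at the reactant end of the path.

How high do the saddle points of the class stand? The anchor is a median barrier of the class of 86.4 kcal/mol in electronic energy above the minimum at the reactant end of the path. Toward the bottom of the spread there is a 10th-percentile barrier of the class of 71.1 kcal/mol. The reaction energies counted the same way give a median reaction energy of the class of 54.1 kcal/mol in electronic energy.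

What comes out if the card is asked about my reaction alone? Here the class card's estimate of 86.5 kcal/mol for the barrier in electronic energy above the minimum at the reactant end of the path at ωB97M-V/def2-TZVP//B3LYP-D3(BJ)/def2-SVP in the gas phase, made without this reaction, came out 8.8 kcal/mol too high. How good is such a number over the counted set? Checked on itself, the card shows a mean absolute error of 9.7 kcal/mol for the card's own estimate of the barrier in electronic energy (the median of the other members), each member left out in turn.

Last, this reaction's own calculated values, to keep beside the above. From reactant minimum to product minimum, the path has a reaction energy of 35.9 kcal/mol in electronic energy between the minima at the two ends of the path at ωB97M-V/def2-TZVP//B3LYP-D3(BJ)/def2-SVP in the gas phase. The climb to the four-atom ring comes out as a 77.7 kcal/mol barrier in electronic energy above the minimum at the reactant end of the path at ωB97M-V/def2-TZVP//B3LYP-D3(BJ)/def2-SVP in the gas phase.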